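What has to be made and broken when these two molecules react, `[N-:9]=[N+:4]=[O:7].CC(C)OC(=O)[CH:5]=[CH2:3]>>CC(C)OC(=O)[C@H:5]1[N:9]=[N:4][O:7][CH2:3]1`, and how far does the barrier depend on the kind of calculation behind it?

Two bonds have to be made, O7-C3 and N9-C5, and two drawn double bonds give way: O7-N4 drops to a single bond, and C3-C5 drops to a single bond. As drawn, from left to right, this step is a 1,3-dipolar cycloaddition of nitrous oxide to an alkene.

Take the partners in turn. Nitrous oxide is drawn as a chain of three atoms, N9, N4 and O7, joined by two double bonds. N4 in the middle carries a formal positive charge, N9 at one end carries a formal negative charge, and O7 at the other end carries no formal charge. The new bonds sit at both ends of the chain, and N4 in the middle takes on no new partner.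

The alkene is isopropyl acrylate. Its double bond runs between C3, a methylene end with two hydrogens, and C5, which carries one hydrogen and the ester group. That group is joined to C5 through its carbonyl carbon, and its single-bonded oxygen carries the isopropyl group.

The drawing fixes the pairing of the ends: O7 goes to the methylene end C3, and N9 goes to C5, the carbon with the ester group. At the saddle point the reacting atoms form a ring of five atoms, and the ester's carbonyl group is s-cis to the reacting C3-C5 double bond.

The product has a new five-membered ring made of C5, N9, N4, O7 and C3. C3 is now a methylene between O7 and C5, and C5 bears its hydrogen, the ester group and N9, as a stereocentre drawn with one configuration. The link between N9 and N4 is drawn as a double bond, as it was in nitrous oxide, and the formal charges are gone.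

Both barriers are electronic energies in the gas phase, counted from the separated molecules, on geometries from B3LYP-D3(BJ)/def2-SVP. This step's barrier is 22.8 kcal/mol at B3LYP-D3(BJ)/def2-SVP and 27.3 kcal/mol at ωB97M-V/def2-TZVP: it moves by +4.5 kcal/mol. In its class, 75 steps computed alike, the same change comes to +4.9 kcal/mol in the median and to between +3.8 kcal/mol and +5.8 kcal/mol in eight of ten: this step lies inside that span. The barrier at B3LYP-D3(BJ)/def2-SVP with the class's median added came within 1.1 kcal/mol of the barrier at ωB97M-V/def2-TZVP in eight of ten or more of these steps: allow for as much on a next step of the class. For this step the sum is 27.7 kcal/mol and the barrier at ωB97M-V/def2-TZVP 27.3 kcal/mol: 0.4 kcal/mol apart, within the allowance.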